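I start with the two molecules as drawn. One is `FC(F)(F)[C:9]#[N+:1][O-:4]`. C9 carries the trifluoromethyl group and is triply bonded to N1. N1 holds a formal positive charge and O4 a formal negative one. The other is `C[C:7]1=[CH:3]CCCC1=O`, a six-membered ring. C7 carries a methyl group and stands next to the ring carbonyl. C3 carries one hydrogen and a ring methylene.

Now the product, `C[C@:7]12C(=O)CCC[C@H:3]1[O:4][N:1]=[C:9]2C(F)(F)F`. C9-C7 forms. O4-C3 forms. That makes two new bonds. C9-N1 drops to a double bond. C7-C3 drops to a single bond. C7 ends up with four carbon neighbours: the methyl group, the carbonyl carbon, C3 and C9. The product has a new five-membered ring joined to the old six-membered one along C7-C3.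

At the saddle point the reacting atoms C9, N1, O4, C3 and C7 form a ring of five atoms. I commit to that and move on to the energy.

How high is the barrier? How far does the answer depend on the level that is asked? I need a convention before any number: the level is B3LYP-D3(BJ)/def2-SVP in the gas phase and the energies are given in electronic energy, unless something else is named; a barrier is counted from the separated molecules.

For the geometry's own level the calculation finds a barrier of 6.1 kcal/mol in electronic energy above the separated molecules at B3LYP-D3(BJ)/def2-SVP in the gas phase. Beside it stands a -44.3 kcal/mol reaction energy in electronic energy between the separate, relaxed molecules of the two sides at B3LYP-D3(BJ)/def2-SVP in the gas phase.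

The saddle point and the minima on both sides stay as optimised from here on. I take what remains by name.

I begin by leaving out the dispersion term. That leaves a barrier of 16.0 kcal/mol in electronic energy above the separated molecules at B3LYP/def2-SVP//B3LYP-D3(BJ)/def2-SVP in the gas phase. Put as a shift, at B3LYP-D3(BJ)/def2-SVP, in electronic energy, the D3(BJ) dispersion term lowers the barrier, counted from the separated molecules, by 9.9 kcal/mol.

Next I keep basis set and dispersion term and change the functional. Here going from B3LYP-D3(BJ)/def2-SVP to PBE0-D3(BJ)/def2-SVP//B3LYP-D3(BJ)/def2-SVP, in electronic energy in the gas phase, moves the barrier, counted from the separated molecules, by 0.9 kcal/mol, which counts as about the same.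

Then a level with a different functional and a different basis set. What does it do to the barrier? On the same geometries I obtain a barrier of 9.6 kcal/mol in electronic energy above the separated molecules at M06-2X/6-31G(d)//B3LYP-D3(BJ)/def2-SVP in the gas phase. Against the home value, going from B3LYP-D3(BJ)/def2-SVP to M06-2X/6-31G(d)//B3LYP-D3(BJ)/def2-SVP, in electronic energy in the gas phase, raises the barrier, counted from the separated molecules, by 3.5 kcal/mol.

The same functional comes with a second basis set. I now get a barrier of 10.9 kcal/mol in electronic energy above the separated molecules at M06-2X/6-311+G(d,p)//B3LYP-D3(BJ)/def2-SVP in the gas phase. In this case going from B3LYP-D3(BJ)/def2-SVP to M06-2X/6-311+G(d,p)//B3LYP-D3(BJ)/def2-SVP, in electronic energy in the gas phase, raises the barrier, counted from the separated molecules, by 4.8 kcal/mol. Its reaction energy comes out as a -52.0 kcal/mol reaction energy in electronic energy between the separate, relaxed molecules of the two sides at M06-2X/6-311+G(d,p)//B3LYP-D3(BJ)/def2-SVP in the gas phase.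

One level remains. For it, going from B3LYP-D3(BJ)/def2-SVP to ωB97X-D/def2-TZVP//B3LYP-D3(BJ)/def2-SVP, in electronic energy in the gas phase, raises the barrier, counted from the separated molecules, by 8.2 kcal/mol.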